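A triene whose two ends can meet: the forecaster thought at once of a thermal ring closure involving six pi electrons. I follow that thought, one step at a time.

I look at the drawing myself. The reactant is `N#Cc1cccc(/[C:4](=[CH:8]/[CH:7]=[CH2:6])[CH:5]=[CH2:3])c1`. C4 carries the cyanophenyl ring and a vinyl arm, C5 and C3. On its other side C4 is doubly bonded to C8, and the chain goes on through C7 to C6. The ends are C3 and C6, both methylene carbons. The product is `N#Cc1cccc([C:4]2=[CH:5][CH2:3][CH2:6][CH:7]=[CH:8]2)c1`. There C3 and C6 are joined, so a six-membered ring has closed. C6-C3 forms. C7-C8 rises to a double bond, and C4-C5 rises to a double bond. C6-C7 drops to a single bond, C8-C4 drops to a single bond, and C5-C3 drops to a single bond. That is the whole bookkeeping. I commit to it and move on.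

Now the forecast. The forecaster reasoned that the central double bond is drawn in the geometry that allows closure, so that no isomerisation would be needed beforehand. It reasoned that the aryl group on C4 stays conjugated with a double bond on both sides of the reaction. The forecaster concluded that this group would neither help nor hurt the saddle point by any great amount. It thought the cyano group, meta on the ring, too remote from the reacting ends to change things. The barrier was therefore expected to lie close to that of the unsubstituted triene, slightly below it.

On geometry, the forecaster pictured the ends approaching while the bonding is still mostly of pi kind, and it expected a long forming bond at the saddle point. On position, the forecaster argued that the new sigma bond would be only partly made while the pi reorganisation would be incomplete, and it guessed a central transition state.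

That is the forecast. Now I go to the calculation, geometry before energy.

How far apart are the ends at the saddle point? The optimised structure has a C6-C3 distance of 2.26 Å at the transition state. For this distance, the forecast of 2.15 Å for C6-C3 was 0.11 Å too short, which counts as a hit. Once the ring is closed, I find a C6-C3 distance of 1.53 Å at the product end of the path.

Next question: how much bond is there already? A convention is needed here: the charges are IAO charges and the bond orders are of Wiberg's kind, in the IAO basis, at B3LYP-D3(BJ)/def2-SVP. The new contact appears as C6-C3 with a bond order of 0.41 at the transition state, and C6-C3 stands at 41% of its change in bond order. I check the three bonds that start out double: C6-C7 with a bond order of 1.48, C8-C4 with a bond order of 1.38 and C5-C3 with a bond order of 1.49. Then the two that start out single: C7-C8 with a bond order of 1.44 and C4-C5 with a bond order of 1.37. As for the course of the path, along the path the bonds change in one stage. The blind forecast that the transition state would be central holds: this is a central transition state.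

I also look at the ends for charge. Computed are C6 with a charge of -0.27 e at the reactant end of the path and C6 with a charge of -0.27 e at the transition state. Its partner shows C3 with a charge of -0.27 e at the reactant end of the path and C3 with a charge of -0.26 e at the transition state.

Only the energies remain. Stated once: the level is ωB97M-V/def2-TZVP//B3LYP-D3(BJ)/def2-SVP in the gas phase and the energies are given in electronic energy, unless something else is named; a barrier is counted from the minimum at the reactant end of the path. From end to end, the calculation finds a reaction energy in electronic energy between the minima at the two ends of the path at ωB97M-V/def2-TZVP//B3LYP-D3(BJ)/def2-SVP in the gas phase that comes to -26.8 kcal/mol. How high is the climb? It comes out as a barrier of 23.4 kcal/mol in electronic energy above the minimum at the reactant end of the path at ωB97M-V/def2-TZVP//B3LYP-D3(BJ)/def2-SVP in the gas phase. On the height, the blind forecast of 28.0 kcal/mol for the barrier in electronic energy above the minimum at the reactant end of the path at ωB97M-V/def2-TZVP//B3LYP-D3(BJ)/def2-SVP in the gas phase was 4.6 kcal/mol too high.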